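You have two bonds to make in `C/[N:7]=[N+:5](\C)[N-:9]c1ccccc1.Br[C:2]#[CH:8]>>C[N:7]1[N:5](C)[N:9](c2ccccc2)[CH:8]=[C:2]1Br`: N7-C2 and N9-C8. As drawn, from left to right, this step is a 1,3-dipolar cycloaddition of an azimine to an alkyne. Does any bond have to break? None does as drawn: N7-N5 drops to a single bond, and the triple bond C2-C8 stands as a double bond on the product side. What do you have on the left? The azimine `C/[N:7]=[N+:5](\C)[N-:9]c1ccccc1` is a chain of three nitrogens: N7 carries a methyl group and is double-bonded to N5; N5 has the formal positive charge and carries a second methyl group; N9 has the formal negative charge and carries the phenyl ring. The other reactant, `[CH:8]#[C:2]Br`, is bromoethyne, with the bromine on C2 and the hydrogen on C8. And on the right? The product `C[N:7]1[C:2](Br)=[CH:8][N:9](c2ccccc2)[N:5]1C` is a five-membered ring of N7, N5, N9, C8 and C2, and it has no formal charges. Which ends have met? The bromine-bearing C2 stands beside the methyl-bearing N7, and C8, with its hydrogen, stands beside the phenyl-bearing N9. The energies are electronic, in the gas phase; one set of geometries, optimised at B3LYP-D3(BJ)/def2-SVP, serves both levels; reaction energies are differences between the separate, relaxed molecules of the two sides. At B3LYP/def2-SVP this step's reaction energy is -63.9 kcal/mol; at B3LYP-D3(BJ)/def2-SVP it is -71.4 kcal/mol: a shift of -7.5 kcal/mol. Among the 413 steps counted for this class, shifts run from -9.8 kcal/mol to -6.8 kcal/mol in eight cases of ten, with a median of -8.1 kcal/mol; this step, one of those counted, lies inside that span. As to a further step of the class, its reaction energy at B3LYP/def2-SVP less 8.1 kcal/mol stands for the one at B3LYP-D3(BJ)/def2-SVP; 1.7 kcal/mol is the margin, as far as that span reaches from the median; it is the shift's spread that the margin measures: how near either level comes to the true value is another matter. Worked on this step, -63.9 kcal/mol less 8.1 kcal/mol makes -72.0 kcal/mol; the calculation at B3LYP-D3(BJ)/def2-SVP has -71.4 kcal/mol, a gap of 0.6 kcal/mol, inside the margin.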